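`C[C@H:2]([C:8](CC#N)=[O:7])[Si:6](C)(C)C>>C/[CH:2]=[C:8](\CC#N)[O:7][Si:6](C)(C)C`

`CO[C:8](=[O:7])[C@H:2](C)[Si:6](C)(C)C>>CO/[C:8]([O:7][Si:6](C)(C)C)=[CH:2]\C`

As drawn, from left to right, either reaction is a 1,3-shift of a silyl group from carbon to oxygen.

The cyanomethyl member and the methoxy member share one reacting core: a carbonyl carbon, C8, double-bonded to oxygen O7 and joined to C2. C2 carries a hydrogen, a methyl group and a trimethylsilyl group, whose silicon is Si6. In each reaction Si6-O7 forms and Si6-C2 breaks. C2-C8 rises to a double bond, and C8-O7 drops to a single bond. The three methyl groups on silicon stay where they are.

The starting material of the cyanomethyl member is a ketone: C8 bears a methylene carbon with a cyano group at its far end. The starting material of the methoxy member is a methyl ester: C8 bears a methoxy group, attached through its oxygen. This group on C8 is the one change between the two. It sits on the carbon directly bonded to both C2 and O7, the two atoms between which the silicon changes hands, and C8 itself holds neither silicon bond. The cyanomethyl member gives a silyl enol ether, and the methoxy member gives a silyl ketene acetal.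

Gaps of 1.0 kcal/mol or less are left uncalled; both kinds of energy are computed on one set of geometries, optimised at B3LYP-D3(BJ)/def2-SVP, with the harmonic frequencies from there; the two barriers have the same kind of zero: the reactant at its lowest located minimum; all barriers here come from one level, B3LYP-D3(BJ)/def2-SVP, in the gas phase; the free energies are for 298.15 K, each molecule taken as an ideal gas at 1 atm.

For the cyanomethyl member the barrier in electronic energy is 34.9 kcal/mol, for the methoxy member it is 38.6 kcal/mol; the gap is 3.7 kcal/mol, and the lower barrier is the cyanomethyl member's.

The cyanomethyl member's barrier stands at 34.1 kcal/mol and the methoxy member's at 37.6 kcal/mol in free energy; between the two lies a gap of 3.5 kcal/mol, the cyanomethyl member being the lower.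

The cyanomethyl member's barrier moves by -0.8 kcal/mol from electronic energy to free energy, the methoxy member's by -1.0 kcal/mol; the gap between the two, counted as the methoxy member's barrier less the cyanomethyl member's, changes from +3.7 kcal/mol to +3.5 kcal/mol, by 0.2 kcal/mol.

Across 196 counted pairs of 185 reactions in this class, barriers move by 0.4 kcal/mol in the median, gaps by 0.5 kcal/mol, each taken without its sign; in eight of ten pairs the gap moves by 0.9 kcal/mol at most; 127 of the pairs have a gap that is called in electronic energy: in free energy the order is kept in 105 of these, turned round in none and too close to call in 22; this pair is among those counted.

If a further pair of this class is in question, the gap in electronic energy carries over to free energy as it is, within 0.9 kcal/mol in eight cases of ten; the barriers themselves move no further in this class: 0.4 kcal/mol in the median against 0.5 kcal/mol; these numbers leave aside how near the harmonic treatment comes to the truth.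

The gap of this pair moves by 0.2 kcal/mol, which lies within the 0.9 kcal/mol that covers eight cases of ten; the cyanomethyl member has the lower barrier in electronic energy and in free energy alike: the order holds.

How often such an estimate holds was counted on some computed cases of the class; for further cases it may hold less often.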